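Question: which bonds change in each of the two computed steps laid end to end from `C[C:2](C)([NH2:1])[C:3]1(C)N[C:5]1=[O:7]`, what do the two saddle points look like, and how high do they lie?

Answer. C2-N1 breaks in the opening step. With labels the starting molecule is `C[C:3]1([C:2](C)(C)[NH2:1])N[C:5]1=[O:7]`. C2 is a carbon with two methyl groups and the amino nitrogen N1, and its fourth bond is to C3. C3 bears a methyl group and belongs to a three-membered ring. The other members of that ring are a nitrogen with one hydrogen and the carbonyl carbon C5, which is doubly bonded to O7. N1 and C5 are not bonded in this drawing. They stand at the two outer places of the row N1, C2, C3, C5.

In step 1 C5-N1 forms and C5-C3 and C2-N1 break. In the reactant the amino group sits on C2; in the product it sits on C5. The product is `CC(C)=C(C)NC(N)=O`, with labels `C[C:3](N[C:5](=[O:7])[NH2:1])=[C:2](C)C`. The three-membered ring is gone. C3 keeps the nitrogen with one hydrogen, that nitrogen keeps C5, and the drawing holds no ring at all. C5 now bears O7 and two nitrogens, N1 among them, which is a urea unit. C3-C2 rises to a double bond. The alkene carbons carry three methyl groups between them, two on C2 and one on C3.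

At the saddle point the reacting atoms form a ring of four atoms: N1, C2, C3 and C5. How long are the three changing contacts in that ring? The optimised structure has 1.60 Å for C5-C3 and 1.98 Å for C2-N1 and 1.53 Å for C5-N1 at the saddle point of step 1. Bond orders are Wiberg bond orders in the IAO basis and charges are IAO charges, at B3LYP-D3(BJ)/def2-SVP on the data set's geometries. Which of the two breaking bonds keeps the greater bond order, and how does the forming bond compare? The calculation finds a C5-C3 bond order of 0.64 at the saddle point of step 1, a C2-N1 bond order of 0.46 and a C5-N1 bond order of 0.82. The fourth side of the ring shows a C3-C2 bond order of 1.12. In that ring stand C2 with a charge of 0.21 e and N1 with a charge of -0.44 e.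

The labels are carried from one step into the next, so that an atom has one label throughout. Where a molecule has several like atoms, which of them gets the label is our convention, no finding.

In the reactant of the second step O7 is the carbonyl oxygen on C5, and C3 and C2 are the two alkene carbons. C3 and C5 are both bonded to the nitrogen between them and not to each other. In step 2 C5-C3 and C2-O7 form. The product is `CC1(C)OC2(N)NC12C`, with labels `C[C:3]12N[C:5]1([NH2:1])[O:7][C:2]2(C)C`. Two rings can be read off it. One has three members: C3, the nitrogen with one hydrogen, and C5. The other has four members: C3, C5, O7 and C2. The two rings share C3 and C5. C5-O7 drops to a single bond and C3-C2 drops to a single bond. C5 has four single bonds in this drawing: to C3, to O7, to the ring nitrogen and to the amino nitrogen. C2 keeps its two methyl groups and C3 its one.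

At the saddle point of the second step the reacting atoms form a ring of four atoms: C5, C3, C2 and O7. Which of the two forming bonds is the shorter, and which has the greater bond order? The computed distances are 1.65 Å for C5-C3 and 2.08 Å for C2-O7 at the saddle point of step 2. The forming bonds have a C5-C3 bond order of 0.58 and a C2-O7 bond order of 0.34. The two sides of the ring that change only in order show a C3-C2 bond order of 1.16 and a C5-O7 bond order of 1.20. The pair that closes the four-membered ring consists of C2 with a charge of 0.24 e and O7 with a charge of -0.61 e.

From the first structure to the last, by the labels: C5-N1 and C2-O7 are there at the end and were not at the start; C2-N1 was there at the start and is not at the end; C5-C3 breaks and forms again on the way.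

Now the energies.

What is given here are electronic energies, without zero-point or thermal corrections, at B3LYP-D3/TZVP in the gas phase, and a barrier counts from the molecule before its step, optimised on its own. From the RGD1 data set come the energies, at B3LYP-D3/TZVP; from us the bond orders and charges, at B3LYP-D3(BJ)/def2-SVP on its geometries; the set tied each saddle point to its reaction by a trained classifier and reports no path followed from any of them at a DFT level. The data set lists step 1 in the opposite direction: there the side told here as the reactant is listed as the product, and the barrier told here is counted from the data set's own energies of the saddle point and of that side.

What may be read from two steps laid end to end?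

The numbers do not say that a molecule would take this road: the data set holds each step as an entry of its own, and the joining is ours: one entry's product is the next entry's reactant, and its energies in the two entries agree within 0.05 kcal/mol. Step by step, in kcal/mol from the starting molecule, a minus sign for below: barrier 42.4, saddle point 42.4, product -39.0; barrier 85.2, saddle point 46.2, product 15.0.

Two statements are about the molecules of the chain, the middle one and the one at its close. From the product of step 1 it is 81.4 kcal/mol back over step 1's saddle point and 85.2 kcal/mol on over step 2's: the way back is the lower one. The end of this chain lies 15.0 kcal/mol above the starting molecule.

Three statements are about the barriers and the saddle points. Step 2 has the largest barrier, 85.2 kcal/mol, which is also the largest rise to any later saddle point: judged by electronic energy, it is the slowest step of this chain. No point of this chain lies higher than the saddle point of step 2, 46.2 kcal/mol above the starting molecule. Step 2's barrier, 85.2 kcal/mol, is counted from the product of step 1, which lies 39.0 kcal/mol below the starting molecule: so the saddle point of step 2 lies 46.2 kcal/mol above the starting molecule.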